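The bonds that have to be made in `COC(=O)O[c:9]1nc[cH:2][n:7][n:8]1.COCC[C:5]#[CH:1]>>COCC[c:5]1[cH:2]cn[c:9](OC(=O)OC)[cH:1]1.[N:7]#[N:8]` are C9-C1 and C2-C5, and the bonds that have to be broken are C9-N8 and N7-C2. As drawn, from left to right, this step is a Diels-Alder reaction of a triazine or pyridazine with an alkyne in which dinitrogen leaves in the same kinetic step. From the saddle point the path followed at this level leads down to the aromatic ring and dinitrogen and passes the bicyclic adduct's geometry without stopping at a minimum. The triazine is a six-membered ring of three nitrogen and three carbon atoms, in which N7 and N8 are neighbours. C9 is bonded to N8, to the third ring nitrogen and to the oxygen of a methyl carbonate group. C2 is bonded to N7, to the unlabelled ring carbon and to a hydrogen. C9 and C2 are separated by N8 and N7 on one side of the ring, and by the third nitrogen and the unlabelled carbon on the other. The alkyne is a terminal one: C1 carries a hydrogen, and C5 carries a chain of two methylene groups ending in a methoxy group. C1-C5 is the triple bond of the alkyne in the reactant and a bond of the new ring in the product. That new ring is a pyridine, six-membered with one nitrogen, and it is built from C9, C1, C5, C2, the unlabelled carbon and the third nitrogen. In it, C1 with its hydrogen lies between C9 and C5. N7 and N8 make up the dinitrogen of the product. Barriers are told in electronic energy, at B3LYP-D3(BJ)/def2-SVP; every structure stays as optimised in the gas phase; a solvent model changes the energy alone; the zero of every barrier is the separated molecules. In a conductor-like polarizable continuum model of acetonitrile this step's barrier is 21.3 kcal/mol; in the SMD (solvation model based on density) continuum model of acetonitrile it is 22.1 kcal/mol: the change of model shifts the barrier by +0.8 kcal/mol. Among the steps counted for the class, 208 in all, the median of the shifts is +0.9 kcal/mol, and +0.4 kcal/mol to +1.4 kcal/mol is the span of eight in ten; this step belongs to those counted and lies within that span. For a further step that belongs to this class, its barrier in the conductor-like model of acetonitrile plus 0.9 kcal/mol stands for the one in the SMD model of acetonitrile, the margin being 0.5 kcal/mol (so far does the span reach from its median); that margin is on the change of model alone; at 0.5 kcal/mol the margin is over half of the median's 0.9 kcal/mol: the rule says which way the barrier shifts rather than how far. This step's barrier by the rule is 21.3 kcal/mol plus 0.9 kcal/mol, which is 22.2 kcal/mol; in the SMD model of acetonitrile the calculation finds 22.1 kcal/mol, and that leaves 0.1 kcal/mol, inside the margin; with nothing added the gap would be 0.8 kcal/mol.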